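Bonds to make in `O=[C:5]=[CH2:6].C[Si](C)(C)[C:7]#[CH:2]>>C[Si](C)(C)[C:7]1=[CH:2][CH2:6][C:5]1=O`: C6-C2 and C5-C7; bonds to break outright: none, with C6-C5 and C7-C2 each giving up one bond of their order. As drawn, from left to right, this step is a [2+2] cycloaddition of a ketene with an alkyne to a cyclobutenone. Start with the ketene, `O=[C:5]=[CH2:6]`. C5 is its middle carbon, and it carries two double bonds, one to the oxygen and one to C6. C6 is the end carbon, a methylene end with two hydrogens and nothing else on it. The ketene has no substituent at all. The other partner, `C[Si](C)(C)[C:7]#[CH:2]`, is a terminal alkyne. C2 is the alkyne carbon with the one hydrogen. C7 is the other alkyne carbon, and its one substituent is a trimethylsilyl group, bonded through silicon, with three methyl groups on that silicon. The two ends of the triple bond differ, and the two ends of the ketene's carbon-carbon double bond differ as well, which leaves two ways of pairing them. The pairing drawn here joins the methylene end C6 to the hydrogen-bearing C2, and the middle carbon C5 to the silicon-bearing C7. C6-C5 drops to a single bond. C7-C2 goes from triple to double. New in the product is a four-membered ring of C5, C6, C2 and C7, with the trimethylsilyl group on C7 and the hydrogen on C2; C6 is now a ring methylene, and C5 is a ring ketone carbon that keeps its oxygen. Electronic energies in the gas phase, barriers from the separated molecules; both levels on geometries from B3LYP-D3(BJ)/def2-SVP. The barrier of this step: 29.6 kcal/mol at B3LYP/def2-SVP; 23.5 kcal/mol at B3LYP-D3(BJ)/def2-SVP; the move, -6.1 kcal/mol. Among the 33 steps of its class computed alike the median move is -6.1 kcal/mol; between -8.1 kcal/mol and -4.7 kcal/mol lie eight of ten: this step lies inside that span. What to allow for on a next step of this class computed alike: 2.0 kcal/mol around the barrier at B3LYP/def2-SVP with the class's median added, as in eight of ten or more of these steps. On this step itself 29.6 kcal/mol with the median added gives 23.5 kcal/mol, 0.0 kcal/mol from the 23.5 kcal/mol at B3LYP-D3(BJ)/def2-SVP: within that allowance; with nothing added the two barriers lie 6.1 kcal/mol apart; this step is one of the 33 steps counted.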